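`[O:13]1[NH:6][NH:7][NH:8][CH2:5]1>>[NH:8]=[CH2:5].[H]/[N:7]=[NH+:6]/[O-:13]` is the first reaction, and its named atoms are the five members of one ring. O13 is the ring oxygen, bonded on one side to the nitrogen N6 and on the other to the carbon C5. N6, N7 and N8 are three nitrogens in a row, each bearing one hydrogen. C5 is a methylene carbon that stands between N8 and O13 and closes the ring. The reactant `[O:13]1[NH:6][NH:7][NH:8][CH2:5]1` has hydrogen as its sole substituent, five hydrogens on five ring atoms.

`[H]/[N:10]=[CH:14]/[CH:15](N)[C:3](N)(O)[OH:4]>>N[C:3](O)=[O:4].N/[CH:15]=[CH:14]/[NH2:10]` is the second reaction, and its named atoms lie along an open chain. N10 is an imine nitrogen that bears one hydrogen and is doubly bonded to C14. C14 is the imine carbon, with one hydrogen, and it is singly bonded to C15. C15 carries one hydrogen and an unlabelled amino group, and it links the imine end to C3. C3 is a carbon with four single bonds: one to C15, one to an unlabelled amino group, one to an unlabelled hydroxyl group and one to O4. O4 is the oxygen of a second hydroxyl group, and H4 is its hydrogen.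

In the ring, two bonds break. N7-N8 breaks between two of the nitrogens, and C5-O13 breaks between the methylene carbon and the oxygen. No bond forms. At the saddle point the reacting atoms form a ring of five atoms. The two cuts divide the molecule into a fragment of two heavy atoms and a fragment of three. C5 and N8 leave as `[NH:8]=[CH2:5]`. In it C5-N8 rises to a double bond, while the carbon keeps its two hydrogens and the nitrogen its one. N7, N6 and O13 leave as `[H]/[N:7]=[NH+:6]/[O-:13]`. In it N6-N7 rises to a double bond. N6 is drawn there with a positive formal charge and O13 with a negative one, charges that the reactant does not have; the link between these two atoms is drawn single on both sides of the arrow.

In the chain, one bond forms and two break. N10-H4 forms, O4-H4 breaks, and C3-C15 breaks. Three other bonds change their drawn order: C3-O4 rises to a double bond, C14-C15 rises to a double bond, and N10-C14 drops to a single bond. H4, O4, C3, C15, C14 and N10 are the atoms concerned, and at the saddle point they form a ring of six atoms. C3 leaves with O4, its amino group and its other hydroxyl group. The result is `N[C:3](O)=[O:4]`, carbamic acid, with a carbonyl group that the reactant lacks. C15, C14 and N10 stay joined. The result is `N/[CH:15]=[CH:14]/[NH2:10]`, an ethene with an amino group on each carbon; the amino group at C14 is new, made of N10, its original hydrogen and H4.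

Read off the drawings, the two reactions are alike in several respects. Each starts from a single neutral molecule built of carbon, nitrogen, oxygen and hydrogen, each ends with two molecules, and in each the changing bonds run round a closed loop of atoms. Each has double bonds at the end where single bonds stood at the start. They are unlike in many respects too. One reactant is cyclic and the other open-chain; one has a single carbon and the other three; one cuts a nitrogen-nitrogen and a carbon-oxygen bond, the other a carbon-carbon and an oxygen-hydrogen bond; one yields a fragment with separated formal charges, the other two fragments drawn without charges; the loop counts five atoms in one case and six in the other. The comparison isolates no single variable, and nothing below is to be read as the effect of one feature alone.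

Read side by side, one or more of the bonds that form or break in the second reaction end at a hydrogen atom, in the first reaction none does; both start from one molecule and end as more than one.

All barriers here stand at ωB97M-V/def2-TZVP on geometries from B3LYP-D3(BJ)/def2-SVP in the gas phase; each barrier is counted from the minimum at the reactant end of the path. Temperature 298.15 K; zero-point and thermal terms from a frequency calculation at B3LYP-D3(BJ)/def2-SVP. The barrier of the first reaction, kind by kind, in kcal/mol: 31.9 (electronic energy), 29.5 (with zero-point energy), 29.7 (enthalpy), 29.3 (free energy, harmonic, 1 atm), 29.3 (free energy, low modes after Grimme, 1 M). The second reaction's barrier in kcal/mol: electronic energy 27.1; with zero-point energy 24.2; enthalpy 24.1; free energy (harmonic, 1 atm) 24.3; free energy (low modes after Grimme, 1 M) 24.3. Moving the standard state from 1 atm to 1 M leaves both free-energy barriers as they are: in each reaction one species goes in and one saddle point comes out. Apart from the standard state, the last step moves the first reaction's barrier by 0.0 and the second's by 0.0 kcal/mol: the low modes' treatment after Grimme.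

For the ring that splits into two fragments and the chain that hands a hydrogen across while it splits, the first reaction's barrier less the second's is +4.8 kcal/mol in electronic energy and +5.0 kcal/mol in free energy (low modes after Grimme, 1 M): the gap moves by no more than 1.0 kcal/mol. Set the ring opening beside the hydrogen transfer: with zero-point energy the first reaction's barrier changes by -2.4 and the second's by -2.9 kcal/mol: about the same step. Counted off the drawings, the ring bears five bonds to hydrogen and the chain nine, and above 2,500 cm-1 the first reaction has five modes in the reactant and five at the saddle point, the second nine and eight; in both the first count equals the number of bonds to hydrogen atoms; O4-H4, the one bond to hydrogen that breaks in the second reaction, stands beside one such mode that is missing at its saddle point; the first reaction has no bond to hydrogen that breaks and keeps every such mode. With O4-H4 the bond to hydrogen that breaks in the second reaction, the first reaction's zero-point step has 0.0 from the modes above 2,500 cm-1 and -2.4 kcal/mol from all other modes together, the second's -4.7 and +1.8 kcal/mol: the part of the modes above 2,500 cm-1 is the lower in the second reaction, by 4.7 kcal/mol. In the ring, where every hydrogen keeps its partner atom, the first reaction loses no such mode; there all other modes together take 2.4 kcal/mol. The pair at hand sets a cleavage with all hydrogens at rest beside one with a hydrogen in transit; in 78 of 100 pairs of this kind the zero-point step is the lower where a hydrogen is among the atoms whose bonds form or break; in this pair the two steps are about the same. Carbon, oxygen and three nitrogens make up the reacting ring of five atoms in the heterocycle, and the first reaction's zero-point step, -2.4 kcal/mol, lies between the first and the last tenth of the 206 reactions from one molecule with no hydrogen among the atoms whose bonds form or break, whose changing bonds close a ring of five: median -2.5, first and last tenth -4.4 and -0.4 kcal/mol. H4 travels from O4 to N10 in the open-chain molecule, and the second reaction's zero-point step, -2.9 kcal/mol, lies between the first and the last tenth of the 250 reactions from one molecule, where a hydrogen goes from oxygen to nitrogen: median -3.2, first and last tenth -4.1 and -2.3 kcal/mol.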